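A: The forecaster's first thought came on seeing this: `c12[nH]cc(c1cc(c[n:4]2)N1CCCC1)-c1cccc(c1)C#N.C=C[CH2:7][Br:5]>>c12c([n+:4]([CH2:7]C=C)cc(N3CCCC3)c2)[nH]cc1-c1cccc(c1)C#N.[Br-:5]`. It thought that two neutral partners would become a cation and an anion, and that this separation of charge would raise the barrier.

B: The drawing shows a substitution of halide by the ring nitrogen of a pyridine-type heteroarene. Which bonds are involved?

A: N4-C7 forms and C7-Br5 breaks, and bromide leaves as the anion. The forecaster assumed attack on C7 from the back.

B: What would lower the barrier, in the forecaster's view?

A: The allyl group should stabilise the partly cationic carbon at the saddle point. The forecaster expected bromide to be a good leaving group. It reasoned that the fused pyrrole ring would make N4 amidine-like and quite basic. The pyrrolidine nitrogen should add electron density, but the forecaster judged its effect moderate. It judged the cyanophenyl group too remote to withdraw more than slightly.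

B: Would anything work against those effects?

A: The forecaster assumed that a contact between the ring nitrogen-hydrogen and bromine would be partly given up at the saddle point.

B: What did it picture for the two bonds?

A: The forecaster pictured a clearly stretched C7-Br5 and a substantially formed N4-C7.

B: Now the calculation. What stands behind its numbers?

A: Behind both energies and geometries stands a neural network potential, OrbMol v2. Throughout, the measure is gas-phase free energy (low modes treated after Grimme, at 298 K and 1 atm), from the complex of the two partners, unless noted.

B: How high is the climb?

A: The computation shows a 32.4 kcal/mol barrier. The blind forecast of 22.0 kcal/mol for the barrier lies 10.4 kcal/mol under the calculated value. The barrier belongs to one initial conformer.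

B: What describes the bonds themselves?

A: GFN2-xTB supplied charges and Wiberg bond orders. For the new bond, the product shows N4-C7 of length 1.49 Å at the path's product end. The calculation then has N4-C7 with a bond order of 0.36 at the transition state, with N4-C7 of length 1.96 Å in the transition state. The guess of 2.03 Å for N4-C7 is 0.07 Å longer than the calculated value.

B: And the bond to bromine?

A: Here the geometries give C7-Br5 of length 1.97 Å in the path's first minimum. Beside it stands C7-Br5 with a bond order of 0.44 at the transition state, with C7-Br5 of length 2.56 Å at the saddle. The guess of 2.45 Å for C7-Br5 is 0.11 Å shorter than the calculated value. The potential mimics ωB97M-V/def2-TZVPD.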